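Look at what sits on the reacting atoms of `COC(=O)C[N+:3](=[CH2:9])[O-:5]`. C9 carries two hydrogens and is double-bonded to N3. N3 holds the formal positive charge, O5 holds the formal negative one, and a methylene group links N3 to the ester group. Now look at `c1ccc([C:6]#[CH:8])nc1`. The triple bond joins C6, which bears the pyridine ring at the ring carbon next to its nitrogen, to C8, which bears one hydrogen.

So what can these two molecules do? Each way closes a ring of five atoms: N3, C9, C6, C8 and O5. The difference lies in which end meets which. You can pair them as `COC(=O)C[N+:3](=[CH2:9])[O-:5].c1ccc([C:6]#[CH:8])nc1>>COC(=O)C[N:3]1[CH2:9][C:6](c2ccccn2)=[CH:8][O:5]1`, the substituted carbon at carbon path, where C9-C6 forms and O5-C8 forms. Or you can pair them as `COC(=O)C[N+:3](=[CH2:9])[O-:5].c1ccc([C:6]#[CH:8])nc1>>COC(=O)C[N:3]1[CH2:9][CH:8]=[C:6](c2ccccn2)[O:5]1`, the substituted carbon at oxygen path, where C9-C8 forms and O5-C6 forms. The names tell you where C6, the substituted carbon, ends up: bonded to C9 or bonded to O5. On both paths C9-N3 drops to a single bond and C6-C8 drops to a double bond.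

What would you expect from the structures alone? The forecaster reasoned that the ester group would pull density out of the dipole. It reasoned that this would sharpen the electrophilic character of C9 and leave O5 as the more nucleophilic end. The forecaster reasoned that C6 could stabilize developing charge by conjugation with the ring, while C8 would be the exposed terminus. The forecaster expected that C9 would bond readily to the bare C8. It thought that charge on the inner carbon would spread into the pyridine ring while O5 closed there. The forecaster argued that the other pairing would put C9 against the ring and O5 at the carbon least able to stabilize the charge imbalance. The forecaster expected that the substituted carbon at oxygen path would have the lower barrier, and it guessed a figure for the gap between them.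

Before any energy, one convention: unless something else is named, an energy here is an electronic energy at ωB97M-V/def2-TZVP on geometries from B3LYP-D3(BJ)/def2-SVP in the gas phase and a barrier is counted from the separated molecules. On the order of the two barriers, the blind forecast that the substituted carbon at oxygen path would have the lower barrier holds: the barrier in electronic energy above the separated molecules at ωB97M-V/def2-TZVP//B3LYP-D3(BJ)/def2-SVP in the gas phase on the substituted carbon at oxygen path, 8.6 kcal/mol, is lower than that on the substituted carbon at carbon path, 9.9 kcal/mol. The blind forecast of 2.0 kcal/mol for the gap by which the substituted carbon at oxygen path would lie below the other, both barriers taken in electronic energy above the separated molecules at ωB97M-V/def2-TZVP//B3LYP-D3(BJ)/def2-SVP in the gas phase, came out 0.7 kcal/mol too large, which counts as a hit. Side by side, the barrier in electronic energy above the separated molecules at ωB97M-V/def2-TZVP//B3LYP-D3(BJ)/def2-SVP in the gas phase of the substituted carbon at oxygen path lies 1.3 kcal/mol below that of the substituted carbon at carbon path, and the substituted carbon at oxygen path is favoured over the substituted carbon at carbon path, of the paths computed.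

Now go to the saddle points, where the reacting atoms form a ring of five atoms on each path. How far apart are the new partners? The optimised structures have C9-C6 at 2.30 Å and O5-C8 at 1.99 Å at the transition state of the substituted carbon at carbon path, and on the other path C9-C8 at 2.15 Å and O5-C6 at 2.27 Å at the transition state of the substituted carbon at oxygen path.

Next, a word on terms: by bond order is meant the Wiberg bond order in the IAO basis, at B3LYP-D3(BJ)/def2-SVP. How far have the forming bonds come? The mean share of their change in bond order that the two forming bonds have made at the transition state of the substituted carbon at carbon path, 31%, and that at the transition state of the substituted carbon at oxygen path, 29%, are about the same. How even is the bond making on each path? The synchronicity at the transition state of the substituted carbon at oxygen path, 0.79, is smaller than that at the transition state of the substituted carbon at carbon path, 0.93. And where along the path does the saddle point sit? The transition state is early in both paths.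

What about the products? The reaction energy in electronic energy between the separate, relaxed molecules of the two sides at ωB97M-V/def2-TZVP//B3LYP-D3(BJ)/def2-SVP in the gas phase on the substituted carbon at carbon path, -57.6 kcal/mol, and that on the substituted carbon at oxygen path, -58.3 kcal/mol, are about the same.

One last question: what do the barriers look like with the functional that gave the geometries? The barrier in electronic energy above the separated molecules at B3LYP-D3(BJ)/def2-SVP in the gas phase on the substituted carbon at carbon path, 3.1 kcal/mol, is higher than that on the substituted carbon at oxygen path, 1.3 kcal/mol.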